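`COc1cccc([B:3](C)[CH2:8][C:4]#[N:9])c1`

I start at boron. B3 carries a methyl group, a phenyl ring with a methoxy group meta to boron, and the methylene carbon C8. C8 is joined to C4, the carbon of the cyano group, and C4 is triple-bonded to N9. I write the step down: `COc1cccc([B:3](C)[CH2:8][C:4]#[N:9])c1>>COc1cccc([B:3](C)[N:9]=[C:4]=[CH2:8])c1`.

The step drawn here, read from left to right, is a 1,3 shift of boron from carbon to nitrogen in alpha-boryl nitriles.

I read the bonds off the drawing. B3-N9 forms. B3-C8 breaks. C8-C4 gains double-bond character. C4-N9 goes from a triple bond to a double bond.

Before any number, I turn to a blind forecast. The forecaster reasoned that the empty p-orbital on boron would accept density from the cyano group. It reasoned, mistakenly, that the nitrogen lone pair could reach boron readily; in the linear nitrile that lone pair points away from boron. The methyl group should do little. The methoxyphenyl ring should make boron less eager for nitrogen. That effect should stay small because the methoxy group sits meta. From these points the forecaster inferred a figure for the barrier.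

The forecaster also weighed the two ends. It reasoned that the new boron-nitrogen bond would be stronger than the boron-carbon bond lost. It reasoned that the nitrogen lone pair could donate into boron in the product. It argued that giving up the triple bond would offset both gains. The forecaster expected near cancellation, with the product slightly below the reactant.

Now I fix my terms. The setting, unless another is named: electronic energy, ωB97M-V/def2-TZVP//B3LYP-D3(BJ)/def2-SVP, the gas phase, with a barrier measured from the reactant at its lowest located minimum.

How high is the saddle point? The calculation finds a 28.0 kcal/mol barrier at ωB97M-V/def2-TZVP//B3LYP-D3(BJ)/def2-SVP in the gas phase, in electronic energy, above the reactant at its lowest located minimum. The blind forecast of 23.0 kcal/mol for the barrier in electronic energy above the reactant at its lowest located minimum at ωB97M-V/def2-TZVP//B3LYP-D3(BJ)/def2-SVP in the gas phase came out 5.0 kcal/mol too low.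

I go through the kinds of energy one at a time. Zero-point energy comes in, and I have a 27.1 kcal/mol barrier at ωB97M-V/def2-TZVP//B3LYP-D3(BJ)/def2-SVP in the gas phase, in electronic energy with zero-point energy, above the reactant at its lowest located minimum. Enthalpy is the next kind, with a 26.6 kcal/mol barrier at ωB97M-V/def2-TZVP//B3LYP-D3(BJ)/def2-SVP in the gas phase, in enthalpy, above the reactant at its lowest located minimum.

The free energy of activation is the gap in free energy between the transition state and the reactant, thermal and entropy terms included. The harmonic treatment gives a 28.3 kcal/mol barrier at ωB97M-V/def2-TZVP//B3LYP-D3(BJ)/def2-SVP in the gas phase, in free energy (harmonic, 1 atm), above the reactant at its lowest located minimum. The low modes after Grimme give a 27.9 kcal/mol barrier at ωB97M-V/def2-TZVP//B3LYP-D3(BJ)/def2-SVP in the gas phase, in free energy (low modes after Grimme, 1 atm), above the reactant at its lowest located minimum. Switching the standard state, I note a 28.3 kcal/mol barrier at ωB97M-V/def2-TZVP//B3LYP-D3(BJ)/def2-SVP in the gas phase, in free energy (harmonic, 1 M), above the reactant at its lowest located minimum. For the low-mode version, I note a 27.9 kcal/mol barrier at ωB97M-V/def2-TZVP//B3LYP-D3(BJ)/def2-SVP in the gas phase, in free energy (low modes after Grimme, 1 M), above the reactant at its lowest located minimum.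

Where does the count start? There is one molecule here, so I go to the minimum at the reactant end of the path. Counted from there, I have a 28.0 kcal/mol barrier at ωB97M-V/def2-TZVP//B3LYP-D3(BJ)/def2-SVP in the gas phase, in electronic energy, above the minimum at the reactant end of the path.

Now I look at where the step leads. The step has a reaction energy of 0.7 kcal/mol at ωB97M-V/def2-TZVP//B3LYP-D3(BJ)/def2-SVP in the gas phase, in electronic energy, between the minima at the two ends of the path. I also get a reaction energy of 0.7 kcal/mol at ωB97M-V/def2-TZVP//B3LYP-D3(BJ)/def2-SVP in the gas phase, in electronic energy, between the reactant and the product, each at its lowest located minimum. I record a reaction energy of -6.1 kcal/mol at B3LYP-D3(BJ)/def2-SVP in the gas phase, in electronic energy, between the minima at the two ends of the path. The blind forecast of -2.0 kcal/mol for the reaction energy in electronic energy between the reactant and the product, each at its lowest located minimum at ωB97M-V/def2-TZVP//B3LYP-D3(BJ)/def2-SVP in the gas phase came out 2.7 kcal/mol too low.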